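At the reactant end of the path, before any bond has started to change, the two partners still carry all their drawn bonds: `[CH:4]#[N+:1][NH-:7].N#CC[N:5]=[CH2:3]>>N#CC[N:5]1[CH:4]=[N:1][NH:7][CH2:3]1`. As drawn, from left to right, this step is a 1,3-dipolar cycloaddition of a nitrile imine to an imine. The partner on the left of the arrow is the parent nitrile imine, a chain of three heavy atoms: C4, N1 and N7. C4 is joined to N1 by a triple bond and carries one hydrogen. N1 carries the formal positive charge and has no substituent of its own; its two neighbours are C4 and N7. N7 carries the formal negative charge and one hydrogen. The second partner is an imine. Its C3 is a methylene end with two hydrogens, joined by a double bond to N5. N5 bears the one substituent among the reacting atoms, a cyanomethyl group, whose methylene carbon stands between N5 and the cyano group. That cyano group lies outside the reacting atoms and appears unchanged in the product.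

Reading across the arrow, two new bonds form: C4-N5 and N7-C3. Each joins an end of the three-atom chain to an end of the imine: the carbon end C4 goes to the nitrogen N5, and the nitrogen end N7 goes to the carbon C3. N5-C3 drops to a single bond. C4-N1 goes from the triple bond of the reactant to the double bond of the product. N1-N7 is drawn as a single bond on both sides of the arrow. No link between heavy atoms is lost, and no hydrogen changes its atom: C4 and N7 keep one hydrogen each, and C3 keeps its two. The formal charges on N1 and N7 are gone in the product, which is a five-membered ring running from N5 through C4, N1, N7 and C3 back to N5. The cyanomethyl group stays on N5, which now has three carbon neighbours. C4 stands between N5 and N1, and C3 stands between N5 and N7.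

On the way there, at the saddle point, the reacting atoms C4, N1, N7, C3 and N5 form a ring of five atoms, and the question for the path is how far C4-N5 and N7-C3 have come at that point.

How far a bond has come means the share that it has made of its change in Wiberg bond order between the path's two ends; energies are electronic, at B3LYP-D3(BJ)/def2-SVP, in the gas phase, counted from the complex of the two partners. The barrier comes to 10.1 kcal/mol, the reaction energy to -50.5 kcal/mol. At the saddle point C4-N5 measures 2.14 Å (bond order 0.28) and N7-C3 measures 2.36 Å (bond order 0.23). The 39 steps of its class, computed alike, have a median of 21% for how far the two forming bonds have come at the saddle point, and eight of ten lie between 19% and 24%; here it is 24% on the mean: this step lies at the upper edge of that span, within a point of its end. Of these steps the half with a reaction energy of -52.4 kcal/mol or under has its saddle points at a median of 20%, the other half at 22%: 2 points apart, the more downhill half the less far along, but step by step the tie is weak (a correlation of +0.39 between reaction energy and progress; under +0.50): in this class the two halves do not part clearly; this step is of the less downhill half. The 154 classes computed alike, cut in three by their median reaction energies: in the most downhill third (-108.0 kcal/mol to -35.0 kcal/mol) the classes' saddle points lie at a median of 26%, in the middle third at 39%, in the third at the uphill end (-10.0 kcal/mol to +38.3 kcal/mol) at 51%; this step's class, at -52.4 kcal/mol, is of the first third; for related steps textbooks know this direction, the more downhill the earlier the saddle point, as the Hammond postulate. Within 3 points of the median of this step's class: there lie eight of ten or more of its steps, and so much a next step of the class has to allow for.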